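Let us put two molecules on the board and ask how many ways they have of meeting. The diene is `Cl[C:4]1=[CH:2][CH:9]=[CH:5]C1`, a ring of five atoms with chlorine on C4, and its two reacting ends are C4 and C5. The dienophile is `O=C/[CH:6]=[CH:3]/c1ccco1`, with the formyl group on C6 and the furan ring on C3. Two new bonds form, and the fork lies in which carbon goes to which. Pairing C4 with C3 and C5 with C6 gives the meta paths, drawn here for exo as `Cl[C:4]1=[CH:2][CH:9]=[CH:5]C1.O=C/[CH:6]=[CH:3]/c1ccco1>>O=C[C@H:6]1[C@H:5]2C[C@:4](Cl)([CH:2]=[CH:9]2)[C@@H:3]1c1ccco1`. Pairing C4 with C6 and C5 with C3 gives the ortho paths, drawn for exo as `Cl[C:4]1=[CH:2][CH:9]=[CH:5]C1.O=C/[CH:6]=[CH:3]/c1ccco1>>O=C[C@H:6]1[C@@:4]2(Cl)C[C@H:5]([CH:9]=[CH:2]2)[C@@H:3]1c1ccco1`. In the meta products the chlorine-bearing C4 is bonded to the furan-bearing C3; in the ortho products it is bonded to the formyl-bearing C6. Each pairing comes in two shapes, exo and endo, which makes four paths from the same starting structures.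

Whichever path we draw, C2-C9 rises to a double bond, C4-C2 and C9-C5 drop to single bonds, and the carbon-carbon double bond between C3 and C6 drops to a single bond. The methylene carbon of the diene ring ends up as a one-carbon bridge. At each transition state the reacting atoms form a ring of six atoms.

One term for the board: by bond order is meant the Wiberg bond order in the IAO basis, at B3LYP-D3(BJ)/def2-SVP. Now the open questions. How far has each new bond come at its saddle point? How high is each barrier from the common zero? Does one of the four stand clear of the rest?

We begin with the exo meta path, where C4 meets C3 and C5 meets C6. The optimised saddle point has C4-C3 at 2.18 Å and C5-C6 at 2.18 Å at the transition state of the exo meta path. How far have these two bonds come? C4-C3 has made 41% of its change in bond order, and C5-C6 has made 43% of its change in bond order. We need one convention on the board now. Unless something else is named, barriers are counted from the separated molecules and given in electronic energy, in the gas phase, at ωB97M-V/def2-TZVP//B3LYP-D3(BJ)/def2-SVP. This path has a barrier of 13.8 kcal/mol in electronic energy above the separated molecules at ωB97M-V/def2-TZVP//B3LYP-D3(BJ)/def2-SVP in the gas phase on the exo meta path.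

Next comes the exo ortho path, with the pairing swapped. Its computed saddle point has C4-C6 at 2.26 Å and C5-C3 at 2.11 Å at the transition state of the exo ortho path. C4-C6 has made 38% of its change in bond order, and C5-C3 has made 46% of its change in bond order. Here the calculation comes to a barrier of 15.4 kcal/mol in electronic energy above the separated molecules at ωB97M-V/def2-TZVP//B3LYP-D3(BJ)/def2-SVP in the gas phase on the exo ortho path.

We go back to the meta pairing, now in the endo shape. The saddle point has C4-C3 at 2.22 Å and C5-C6 at 2.16 Å at the transition state of the endo meta path. C4-C3 has made 40% of its change in bond order, and C5-C6 has made 43% of its change in bond order. This path shows a barrier of 14.8 kcal/mol in electronic energy above the separated molecules at ωB97M-V/def2-TZVP//B3LYP-D3(BJ)/def2-SVP in the gas phase on the endo meta path.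

That leaves the endo ortho path. In the calculation its saddle point has C4-C6 at 2.27 Å and C5-C3 at 2.09 Å at the transition state of the endo ortho path. C4-C6 has made 36% of its change in bond order, and C5-C3 has made 48% of its change in bond order. For this path we write down a barrier of 14.3 kcal/mol in electronic energy above the separated molecules at ωB97M-V/def2-TZVP//B3LYP-D3(BJ)/def2-SVP in the gas phase on the endo ortho path.

Now we set the barriers side by side, beginning with the exo meta and endo ortho paths. On the board, the barrier in electronic energy above the separated molecules at ωB97M-V/def2-TZVP//B3LYP-D3(BJ)/def2-SVP in the gas phase of the exo meta path and that of the endo ortho path lie 0.5 kcal/mol apart, which counts as about the same. The exo meta path and the endo ortho path lie too close to name a winner. The four barriers spread over a range of 1.6 kcal/mol between the lowest and the highest value of the barrier in electronic energy above the separated molecules at ωB97M-V/def2-TZVP//B3LYP-D3(BJ)/def2-SVP in the gas phase in the series. Staying with the exo shape, from the exo meta path to the exo ortho path the barrier in electronic energy above the separated molecules at ωB97M-V/def2-TZVP//B3LYP-D3(BJ)/def2-SVP in the gas phase goes up by 1.6 kcal/mol, from 13.8 kcal/mol to 15.4 kcal/mol. Staying with the meta pairing, the barrier in electronic energy above the separated molecules at ωB97M-V/def2-TZVP//B3LYP-D3(BJ)/def2-SVP in the gas phase of the endo meta path and that of the exo meta path lie 1.0 kcal/mol apart, which counts as about the same.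

What do the saddle points themselves look like next to each other? Are the two new bonds of a path equal in length? For the exo shape of the meta pairing, C4-C3 at the transition state of the exo meta path, 2.18 Å, and C5-C6, 2.18 Å, are about the same, and C5-C6 and C4-C3 are about equally far along at the transition state of the exo meta path. For its endo shape, C4-C3 at the transition state of the endo meta path, 2.22 Å, is longer than C5-C6, 2.16 Å. On the same question, at the transition state of the endo meta path, C5-C6 and C4-C3 are about equally far along. We turn to the ortho pairing in its exo shape, where C5-C3 at the transition state of the exo ortho path, 2.11 Å, is shorter than C4-C6, 2.26 Å. In its endo shape, C4-C6 at the transition state of the endo ortho path, 2.27 Å, is longer than C5-C3, 2.09 Å.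

Where does each saddle point stand along its path? In the calculation, the transition state is central in all four paths.

Last on the board are the products of the four paths: in rising order of the reaction energy in electronic energy between the separate, relaxed molecules of the two sides at ωB97M-V/def2-TZVP//B3LYP-D3(BJ)/def2-SVP in the gas phase: the exo meta path, -26.0 kcal/mol, and the endo ortho path, -25.8 kcal/mol, and the endo meta path, -25.5 kcal/mol, and the exo ortho path, -25.1 kcal/mol, about the same.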